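In the reactant `COC/[CH:4]=[CH:6]/[CH2:7][N:8]=[N+:3]=[N-:1]`, the azide group sits on the methylene carbon C7 through N8, C7 is bonded to the alkene carbon C6, and the other alkene carbon, C4, bears a hydrogen and the methoxymethyl group. The product is `COC[C@H:4]([CH:6]=[CH2:7])[N:1]=[N+:3]=[N-:8]`. The step drawn here, read from left to right, is a [3,3]-sigmatropic shift of an allylic azide (Winstein rearrangement). On the product side, C4 carries a hydrogen, the methoxymethyl group, the azide group through N1, and a vinyl group made up of C6 and C7. C4 is a stereocentre as drawn. The new bond is N1-C4, between the terminal nitrogen of the reactant's azide group and the alkene carbon that bears the methoxymethyl group. N8-C7 breaks, and C7 is the terminal methylene of the vinyl group in the product. C6-C4 drops to a single bond, and C7-C6 rises to a double bond. N8 is the terminal nitrogen of the product's azide group, with the formal negative charge that N1 bears in the reactant.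

The energies are electronic, in the gas phase; by reaction energy is meant the difference between the reactant and the product, each at its lowest located minimum; the geometries come from B3LYP-D3(BJ)/def2-SVP and stay the same at both levels. For this step the calculation gives a reaction energy of 0.5 kcal/mol at M06-2X/def2-TZVP and of 0.2 kcal/mol at ωB97M-V/def2-TZVP; the shift is -0.3 kcal/mol. For this class (108 counted steps), the median shift is -0.7 kcal/mol, with eight of ten between -1.0 kcal/mol and -0.1 kcal/mol; among those counted, this step lies inside that span. For a further step in this class, take 0.7 kcal/mol off the value at M06-2X/def2-TZVP, and the result estimates that step's reaction energy at ωB97M-V/def2-TZVP; 0.6 kcal/mol is the margin, as far as that span reaches from the median; such a margin covers the move from one level to the other and says nothing of the error left at the second. On this step: 0.5 kcal/mol less 0.7 kcal/mol gives -0.2 kcal/mol, against 0.2 kcal/mol at ωB97M-V/def2-TZVP; the two values lie 0.4 kcal/mol apart, inside the margin.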